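`O=C(C(F)(F)F)[C@H:9]1[CH:3]=[CH:7][CH2:8][S:2]1(=O)=O`

The bonds to be made and broken in this step all lie among C9, C3, C7, C8 and S2, as the reaction drawn shows: `O=C(C(F)(F)F)[C@H:9]1[CH:3]=[CH:7][CH2:8][S:2]1(=O)=O>>O=C(C(F)(F)F)/[CH:9]=[CH:3]\[CH:7]=[CH2:8].O=[S:2]=O`. The step drawn here, read from left to right, is a cheletropic loss of sulfur dioxide from a 3-sulfolene to a diene. The reactant is a five-membered ring of S2, C9, C3, C7 and C8, with one double bond in it, between C3 and C7. S2 is a sulfonyl sulfur: it carries two oxygens and is bonded to the ring carbons C9 and C8. C8 is a methylene carbon, with two hydrogens, and it stands between S2 and C7. C9 is the substituted ring carbon: it bears one hydrogen and a trifluoroacetyl group, whose carbonyl carbon is joined directly to C9, and the drawing gives this stereocentre a defined configuration. C3 and C7 each bear one hydrogen. Two bonds break, C9-S2 and C8-S2, and these are the two links that hold the sulfur in the ring. S2 leaves with both of its oxygens as sulfur dioxide. Three carbon-carbon bonds change order along the chain of four carbons: C9-C3 and C7-C8 each rise to a double bond, and C3-C7 drops to a single bond. The trifluoroacetyl group stays on C9 as drawn. The organic product is an open-chain diene with C8 as a terminal methylene, and across C9-C3 the drawing places the trifluoroacetyl group and C7 cis. In the calculation the transition state of this step has the carbonyl of the trifluoroacetyl group s-cis to the forming C9-C3 double bond. Both barriers are electronic energies in the gas phase, counted from the reactant at its lowest located minimum, on geometries from B3LYP-D3(BJ)/def2-SVP. This step's barrier reads 16.4 kcal/mol at B3LYP-D3(BJ)/def2-SVP and 21.0 kcal/mol at B3LYP-D3(BJ)/def2-TZVP, a move by +4.6 kcal/mol. The 477 steps of its class computed alike show +5.2 kcal/mol in the median for that change, eight of ten between +3.7 kcal/mol and +6.3 kcal/mol: this step lies inside that span. What to allow for on a next step of this class computed alike: 1.5 kcal/mol around the barrier at B3LYP-D3(BJ)/def2-SVP with the class's median added, as in eight of ten or more of these steps. For this step the sum is 21.6 kcal/mol and the barrier at B3LYP-D3(BJ)/def2-TZVP 21.0 kcal/mol: 0.6 kcal/mol apart, within the allowance. This step's barrier is better taken from ωB97M-V/def2-TZVP, which on the same geometries gives 31.1 kcal/mol.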